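`C[C:8]1=[C:2](c2ccc(F)cc2)[CH2:6][S:5](=O)(=O)[CH2:7]1>>C[C:8]([C:2](c1ccc(F)cc1)=[CH2:6])=[CH2:7].O=[S:5]=O`

`C[C:8]1=[C:2](F)[CH2:6][S:5](=O)(=O)[CH2:7]1>>C[C:8]([C:2](F)=[CH2:6])=[CH2:7].O=[S:5]=O`

One class holds both reactions shown: taken from left to right as drawn, either one is a cheletropic loss of sulfur dioxide from a 3-sulfolene to a diene.

The 4-fluorophenyl member and the fluoro member share one layout: the left-hand side holds one molecule, a five-membered ring with a sulfone group in it, and the right-hand side holds two molecules, an open-chain diene and sulfur dioxide. In the ring of each member, S5 carries two oxygen atoms and is bonded to the methylene carbons C6 and C7. C2 and C8 are the doubly bonded ring carbons, and C8 bears a methyl group. C6-S5 and C7-S5 break in both members. On the right-hand side S5 has no bond to carbon and stands with its two oxygen atoms as sulfur dioxide. The right-hand side holds no connection between atoms that are unconnected on the left-hand side. C6-C2 rises to a double bond, C8-C7 rises to a double bond, and C2-C8 drops to a single bond. The chain C6, C2, C8, C7 is the backbone of the diene, with C6 and C7 as its methylene ends. The one group that is changed stands on C2: a 4-fluorophenyl ring in the 4-fluorophenyl member, a fluorine atom in the fluoro member. On both sides of each reaction this group is bonded directly to C2, an atom whose bonds change, and C2 is next to C6, which loses its bond to S5. In the 4-fluorophenyl member, the fluorine atom is further off, at the para carbon of the benzene ring.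

A difference of 1.0 kcal/mol or less is too close to call; above that, the lower reaction energy is the more negative or less positive one; gas phase and electronic energy are common to the four reaction energies; the same structures, those optimised at B3LYP-D3(BJ)/def2-SVP, are used at both levels; both reaction energies are defined alike: the difference between the separate, relaxed molecules of the two sides, with the left-hand side subtracted.

The 4-fluorophenyl member has a reaction energy of 10.3 kcal/mol at B3LYP-D3(BJ)/def2-SVP, the fluoro member one of 5.1 kcal/mol: the fluoro member is lower in reaction energy by 5.2 kcal/mol.

Taken at ωB97M-V/def2-TZVP, the reaction energy is 19.4 kcal/mol in the 4-fluorophenyl member's case and 15.1 kcal/mol in the fluoro member's; the difference comes to 4.3 kcal/mol, and the lower value belongs to the fluoro member.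

The difference, the fluoro member's reaction energy less the 4-fluorophenyl member's, is itself a reaction energy: that of a formal exchange, the fluoro member's reaction run forwards and the 4-fluorophenyl member's run backwards.

Between B3LYP-D3(BJ)/def2-SVP and ωB97M-V/def2-TZVP the shifts in reaction energy are +9.1 kcal/mol for the 4-fluorophenyl member, +10.0 kcal/mol for the fluoro member; with its sign, the difference is -5.2 kcal/mol before and -4.3 kcal/mol after the change, 0.9 kcal/mol apart.

Within the class (438 counted pairs from 294 reactions), by size, reaction energies shift by 9.0 kcal/mol in the median and differences change by 0.7 kcal/mol; eight in ten differences change by no more than 1.4 kcal/mol; ranking is possible at B3LYP-D3(BJ)/def2-SVP for 330 pairs: at ωB97M-V/def2-TZVP the ranking comes out the same in 295, opposite in none, too close to call in 35; this pair is one of the pairs counted for the class.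

For one more pair from the class, the difference at B3LYP-D3(BJ)/def2-SVP serves as the estimate at ωB97M-V/def2-TZVP, to within 1.4 kcal/mol eight times out of ten; the lower member stays the lower in 295 of 330 pairs that can be ranked; single reaction energies are shifted at least twice as much, 9.0 kcal/mol against 0.7 kcal/mol in the median; the accuracy of either level is not what these counts test.

This pair's own difference changes by 0.9 kcal/mol between the two settings, within the rule's 1.4 kcal/mol; and the fluoro member keeps the lower reaction energy from B3LYP-D3(BJ)/def2-SVP to ωB97M-V/def2-TZVP.

How often such an estimate holds was counted on some computed cases of the class; for further cases it may hold less often.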